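On seeing `[H]/[N:5]=[C:2](\O)C(C)[CH:1](N)[OH:7]` beside `CC([CH:2](O)[NH2:5])[C:1](N)=[O:7]`, the forecaster thought of two hydrogens travelling in one event. H1 sits on C1, the carbon that carries an amino group and the hydroxyl oxygen O7. H7 sits on O7. C2 is doubly bonded to N5 and bears a hydroxyl group of its own, and one carbon with a methyl group separates C1 from C2. In the product the former H1 stands on C2 and the former H7 on N5.

What would the carbon-to-carbon transfer cost? The forecaster reasoned that H1 would have to cross the single intervening carbon through a tight and bent arrangement. It reasoned that the hydrogen could approach neither carbon in a straight line, so the barrier should be high.

Where would the two hydrogens stand at the saddle point? The forecaster expected H1 to lie roughly midway between the two carbons. The proton H7 was expected to travel through a more comfortable cyclic arrangement and to be largely handed over to N5 by then. The forecaster thought that an energy release would pull the saddle point toward the reactant, while the placement of H1 should keep it symmetric. Its guess was a central transition state.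

Now the optimised geometry. The reacting atoms form a ring of six atoms at the transition state. H1 starts from a C1-H1 distance of 1.12 Å at the reactant end of the path, and the saddle point has a C1-H1 distance of 1.48 Å at the transition state. On the receiving side the calculation finds a C2-H1 distance of 1.81 Å. The forecast of 1.40 Å for C2-H1 was 0.41 Å too short.

The proton is the next question. H7 starts from an O7-H7 distance of 0.98 Å at the reactant end of the path, and the saddle point shows an O7-H7 distance of 1.58 Å at the transition state and an N5-H7 distance of 1.08 Å. For this nitrogen contact, the forecast of 1.25 Å for N5-H7 was 0.17 Å too long.

How far has each bond come? Throughout, bond orders are Wiberg bond orders in the IAO basis and charges are IAO charges, at B3LYP-D3(BJ)/def2-SVP. For the proton pair, O7-H7 has made 81% of its change in bond order at the transition state, and N5-H7 has made 78% of its change in bond order. For the bonds of H1, C1-H1 has made 46% of its change in bond order, and C2-H1 has made 27% of its change in bond order. As for the sequence, along the path O7-H7 and N5-H7 change together, and along the path N5-H7 changes before C1-H1. Along the path C2-H1 lags behind N5-H7.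

Which motion carries the molecule over the top? The saddle point has a single imaginary frequency of 1093i cm-1. Within that vibration, of the stretching of the four forming and breaking bonds in the imaginary mode, C1-H1 makes up 48%, and of the stretching of the four forming and breaking bonds in the imaginary mode, C2-H1 makes up 40%.

What does H1 carry while in flight? The computed charges show H1 with a charge of 0.07 e at the reactant end of the path and H1 with a charge of -0.16 e at the transition state.

Where on the path does the saddle point lie? On average the four forming and breaking bonds stand at 58% of their change in bond order. On the position, the blind forecast that the transition state would be central holds: the saddle point is central.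

How high is the climb? For the energies, barriers are counted from the minimum at the reactant end of the path; unless something else is named they are given in electronic energy, in the gas phase, at M06-2X/def2-TZVP//B3LYP-D3(BJ)/def2-SVP. The two ends of the path are linked by a reaction energy in electronic energy between the minima at the two ends of the path at M06-2X/def2-TZVP//B3LYP-D3(BJ)/def2-SVP in the gas phase that comes to -15.6 kcal/mol. The double transfer meets a 56.8 kcal/mol barrier in electronic energy above the minimum at the reactant end of the path at M06-2X/def2-TZVP//B3LYP-D3(BJ)/def2-SVP in the gas phase. Against that value, the blind forecast of 42.0 kcal/mol for the barrier in electronic energy above the minimum at the reactant end of the path at M06-2X/def2-TZVP//B3LYP-D3(BJ)/def2-SVP in the gas phase was 14.8 kcal/mol too low.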